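`C[C:1](C)(C)[CH:9](ON)[OH:4]`

Which bonds have to be made and broken between C1, H4, O4 and C9 in `C[C:1](C)(C)[CH:9](ON)[OH:4]>>C[CH:1](C)C.NO[CH:9]=[O:4]`?

What changes in this step is this: a carbon-hydrogen bond forms, a carbon-carbon bond breaks, a hydrogen-oxygen bond breaks and a carbon-oxygen single bond becomes a double bond; the class of this step holds steps that start from one molecule, taken from two public data sets and computed anew, that share one pattern of such changes with it. Of a structure only the changing bonds, and which of them have an atom in common, decide on membership; 10 non-hydrogen atoms is the largest member's size.

What does the reactant, `C[C:1](C)(C)[CH:9]([OH:4])ON`, carry at these atoms? C1 is the central carbon of a tert-butyl group: three methyl groups and C9 are its four neighbours. C9 is bound to C1, to one hydrogen, to the hydroxyl oxygen O4 and to the oxygen of an aminooxy group, whose nitrogen ends in two hydrogens. H4 is the hydroxyl hydrogen on O4, and O4 has only H4 and C9 as neighbours.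

Which atoms make up the ring at the saddle point? The reacting atoms C1, H4, O4 and C9 form a ring of four atoms there.

What is new on the product side? C1-C9 breaks, and the one molecule comes apart into two. H4-O4 breaks and C1-H4 forms: in `C[CH:1](C)C`, which is isobutane, C1 bears the former H4 in the place of C9. C9-O4 rises to a double bond: in `NO[CH:9]=[O:4]`, C9 bears O4 as a carbonyl oxygen, beside its hydrogen and the aminooxy oxygen.

B3LYP-D3(BJ)/def2-SVP for energies, geometries and harmonic frequencies alike, an ideal gas at 298.15 K and 1 atm; in this class one molecule passes through the saddle point, and barriers count from the minimum at the reactant end of the path. The Gibbs free energy of activation is the electronic barrier plus the changes in zero-point energy and thermal enthalpy, plus the entropy term, which is minus the temperature times the change in entropy. -5.6 kcal/mol: that is the correction of this step, whose barrier is 78.3 kcal/mol in electronic energy and 72.7 kcal/mol in free energy. A lone molecule gives up neither its translation nor much of its rotation on the way up, so the entropy term stays small: -0.8 kcal/mol. 191 steps counted for the class: a median correction of -5.2 kcal/mol, four in five between -6.4 kcal/mol and -3.9 kcal/mol; this step's correction lies inside that range. The rule to carry over: electronic barrier less 5.2 kcal/mol gives the barrier in free energy, within 1.3 kcal/mol for at least four in five counted steps. 78.3 kcal/mol less 5.2 kcal/mol leaves 73.1 kcal/mol; computed: 72.7 kcal/mol; the gap, 0.4 kcal/mol, lies inside the margin.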